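Look at what the two molecules carry before you think about any energy. In `Br[C:9]#[N+:4][O-:7]` a bromine sits on C9, C9 is triply bonded to N4, which bears the formal positive charge, and N4 holds O7, which bears the formal negative charge. In `CC/[CH:8]=[CH:5]/[N+](=O)[O-]` the double bond runs from C8 to C5: an ethyl group sits on C8 and a nitro group sits on C5. Which atoms can react? C9 and O7 are the two ends of the first molecule, and C8 and C5 are the two ends of the double bond. Link end to end and you get a ring of five atoms, and C8-C5 drops to a single bond while C9-N4 drops to a double bond.

How many ways are there to link them? Two. On the path named nitro-bearing carbon at oxygen, C9-C8 forms and O7-C5 forms, giving `CC[C@@H:8]1[C:9](Br)=[N:4][O:7][C@H:5]1[N+](=O)[O-]`. On the path named nitro-bearing carbon at carbon, C9-C5 forms and O7-C8 forms, giving `CC[C@@H:8]1[O:7][N:4]=[C:9](Br)[C@H:5]1[N+](=O)[O-]`. The nitro-bearing C5 ends up bonded to O7 in the one ring and to C9 in the other.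

What would you expect from the drawings alone? The forecaster reasoned that the nitro group should make the alkene strongly electron-poor. The forecaster mistook C9 for the nucleophilic end of the dipole, which in a nitrile oxide is the oxygen. The forecaster thought that the larger lobe of the empty orbital would sit on C8. The forecaster argued that C9 should join C8 and that O7 should close onto C5. The forecaster thought that the nitro group on C5 would sit badly beside the bromine-bearing C9 in the other ring. The forecaster expected that the nitro-bearing carbon at oxygen path would have the lower barrier, and it guessed a definite size for the gap.

For the energies that come now, the level is ωB97M-V/def2-TZVP//B3LYP-D3(BJ)/def2-SVP in the gas phase and the energies are given in electronic energy, unless something else is named; a barrier is counted from the separated molecules. The blind forecast that the nitro-bearing carbon at oxygen path would have the lower barrier does not hold: the barrier in electronic energy above the separated molecules at ωB97M-V/def2-TZVP//B3LYP-D3(BJ)/def2-SVP in the gas phase on the nitro-bearing carbon at oxygen path, 10.4 kcal/mol, is higher than that on the nitro-bearing carbon at carbon path, 9.2 kcal/mol. As for the size of the gap, the blind forecast of 2.5 kcal/mol for the gap by which the nitro-bearing carbon at oxygen path would lie below the other, both barriers taken in electronic energy above the separated molecules at ωB97M-V/def2-TZVP//B3LYP-D3(BJ)/def2-SVP in the gas phase, came out 3.7 kcal/mol too large. Side by side in the calculation, the barrier in electronic energy above the separated molecules at ωB97M-V/def2-TZVP//B3LYP-D3(BJ)/def2-SVP in the gas phase of the nitro-bearing carbon at carbon path lies 1.2 kcal/mol below that of the nitro-bearing carbon at oxygen path, and the nitro-bearing carbon at carbon path is favoured over the nitro-bearing carbon at oxygen path, of the paths computed.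

What do the two transition states look like? For this question, bond orders are Wiberg bond orders in the IAO basis and charges are IAO charges, at B3LYP-D3(BJ)/def2-SVP. The transition state is early in both paths. The two paths are about the same in the mean share of their change in bond order that the two forming bonds have made and the charge on C9, all at the transition state. Where, then, do the two saddle points differ? The synchronicity at the transition state of the nitro-bearing carbon at carbon path, 0.99, is larger than that at the transition state of the nitro-bearing carbon at oxygen path, 0.76. And the two forming bonds on the nitro-bearing carbon at carbon path? At the transition state of the nitro-bearing carbon at carbon path, O7-C8 and C9-C5 are about equally far along.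

How is the charge spread over the atoms that close the ring? The calculation has O7 with a charge of -0.27 e at the transition state of the nitro-bearing carbon at oxygen path, C8 with a charge of -0.11 e and C5 with a charge of -0.09 e. The other saddle point carries O7 with a charge of -0.29 e at the transition state of the nitro-bearing carbon at carbon path, C5 with a charge of -0.14 e and C8 with a charge of -0.05 e.

Now look past the saddle points to the two rings themselves. The reaction energy in electronic energy between the separate, relaxed molecules of the two sides at ωB97M-V/def2-TZVP//B3LYP-D3(BJ)/def2-SVP in the gas phase on the nitro-bearing carbon at oxygen path, -56.9 kcal/mol, is lower than that on the nitro-bearing carbon at carbon path, -54.2 kcal/mol. And the functional used for the geometries? The barrier in electronic energy above the separated molecules at B3LYP-D3(BJ)/def2-SVP in the gas phase on the nitro-bearing carbon at oxygen path, 5.5 kcal/mol, and that on the nitro-bearing carbon at carbon path, 4.8 kcal/mol, are about the same.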